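`CCC(=O)[C:8]1=[CH:6][O:7][C:1]1(C)C>>CCC(=O)[C:8]([CH:6]=[O:7])=[C:1](C)C`

`C[C:1]1(C)[O:7][CH:6]=[C:8]1c1ccccn1>>C[C:1](C)=[C:8](c1ccccn1)[CH:6]=[O:7]`

Read from left to right, both reactions drawn here are of one class: each is a four-electron ring opening of a 2H-oxete.

The same four-membered ring, one oxygen and three carbons, stands in the propanoyl member and in the 2-pyridyl member. In both reactants C1 carries two methyl groups and is bonded to O7 and to C8, O7 is bonded to C6, and C6, which bears one hydrogen, is joined to C8 by a double bond. Both reactions break O7-C1, and no bond forms between atoms that were apart. In the same step O7-C6 rises to a double bond, C8-C1 rises to a double bond, and C6-C8 drops to a single bond. The one group that is changed stands on C8: in the propanoyl member it is a propanoyl group, attached through its carbonyl carbon; in the 2-pyridyl member it is a pyridine ring, attached through the ring carbon beside nitrogen. C8 is not an end of the breaking bond O7-C1; it is bonded to C1, which is. Each product is an open-chain aldehyde, with C6 and O7 as its formyl group on C8 and with C1, still bearing its two methyl groups, as the far end of the new alkene; the propanoyl member's product also carries a ketone on C8, and the 2-pyridyl member's the pyridine ring.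

Gaps of 1.0 kcal/mol or less are left uncalled; the kind of energy and the medium stay the same throughout: electronic energy, in the gas phase; the two barriers have the same kind of zero: the reactant at its lowest located minimum; the energies at both levels rest on the geometries optimised at B3LYP-D3(BJ)/def2-SVP.

At B3LYP-D3(BJ)/def2-SVP the calculation gives 19.7 kcal/mol for the propanoyl member and 22.8 kcal/mol for the 2-pyridyl member; between the two lies a gap of 3.1 kcal/mol, the propanoyl member being the lower.

At ωB97M-V/def2-TZVP the barrier is 23.5 kcal/mol for the propanoyl member and 27.0 kcal/mol for the 2-pyridyl member; the propanoyl member's is the lower by 3.5 kcal/mol.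

The propanoyl member's barrier moves by +3.8 kcal/mol from B3LYP-D3(BJ)/def2-SVP to ωB97M-V/def2-TZVP, the 2-pyridyl member's by +4.2 kcal/mol; the gap between the two, counted as the 2-pyridyl member's barrier less the propanoyl member's, changes from +3.1 kcal/mol to +3.5 kcal/mol, by 0.4 kcal/mol.

For the 368 pairs counted in this class, which 264 reactions make up, the sizes of the moves have these medians: 3.5 kcal/mol for a barrier, 0.3 kcal/mol for a gap; for eight of ten gaps the move is 1.5 kcal/mol or less; 296 of the pairs have a gap that is called at B3LYP-D3(BJ)/def2-SVP: at ωB97M-V/def2-TZVP the order is kept in 279 of these, turned round in none and too close to call in 17; the count takes in this pair too.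

Where a further pair of the class comes in, the gap at B3LYP-D3(BJ)/def2-SVP carries over to ωB97M-V/def2-TZVP as it is, within 1.5 kcal/mol in eight cases of ten; a single barrier is another matter: its median move, 3.5 kcal/mol, is at least twice the gap's, 0.3 kcal/mol; the 1.5 kcal/mol comes from the spread of the gaps' moves and says nothing of the error of either level.

For this pair the gap's move is 0.4 kcal/mol: within the 1.5 kcal/mol that covers eight cases of ten; the order of the two holds, with the propanoyl member the lower at B3LYP-D3(BJ)/def2-SVP as at ωB97M-V/def2-TZVP.

How often such an estimate holds was counted on some computed cases of the class; for further cases it may hold less often.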